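Start with what you can read off the drawings. Here is the methoxy member: `CO/[CH:8]=[CH:3]\[CH:1]=[CH2:7].c1coc([CH:4]=[O:9])n1>>CO[C@@H:8]1[CH:3]=[CH:1][CH2:7][O:9][C@@H:4]1c1ncco1`. And here is the chloro member: `Cl/[CH:8]=[CH:3]\[CH:1]=[CH2:7].c1coc([CH:4]=[O:9])n1>>Cl[C@H:8]1[CH:3]=[CH:1][CH2:7][O:9][C@H:4]1c1ncco1`. The two differ in one group, the one on C8, which bears a methoxy group in the first drawing and a chlorine atom in the second. That group stands on an atom that gains a bond: C8-C4 forms to the aldehyde carbon, and that carbon carries the oxazole ring. At the other end of the diene, C7 is a plain methylene end, and C7-O9 forms to the aldehyde oxygen.

What would you guess from the drawings alone? The forecaster reasoned that the methoxy group would push electron density into the diene and, mistakenly, that this density would concentrate at C8; a donor on C8 in fact concentrates it at C3 and at the far end, C7. The forecaster argued that the chloro group would leave the diene comparatively poor in electrons. The forecaster expected the methoxy member to have the lower barrier, and the forecaster guessed a size for the gap between the two.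

Unless something else is named, barriers are counted from the separated molecules and given in electronic energy, in the gas phase, at ωB97M-V/def2-TZVP//B3LYP-D3(BJ)/def2-SVP. Each member's transition state is the exo one; the endo paths are not compared here. The blind forecast that the methoxy member would have the lower barrier holds: the barrier in electronic energy above the separated molecules at ωB97M-V/def2-TZVP//B3LYP-D3(BJ)/def2-SVP in the gas phase for the chloro member, 30.8 kcal/mol, is higher than that for the methoxy member, 28.9 kcal/mol. On the size of the gap, the blind forecast of 6.0 kcal/mol for the gap by which the methoxy member would lie below the other, both barriers taken in electronic energy above the separated molecules at ωB97M-V/def2-TZVP//B3LYP-D3(BJ)/def2-SVP in the gas phase, came out 4.1 kcal/mol too large. Set side by side, the barrier in electronic energy above the separated molecules at ωB97M-V/def2-TZVP//B3LYP-D3(BJ)/def2-SVP in the gas phase of the chloro member lies 1.9 kcal/mol above that of the methoxy member.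

Now look inside each transition state. The changed group stands on C8. The bond to ask about next is C8-C4. By bond order is meant the Wiberg bond order in the IAO basis, at B3LYP-D3(BJ)/def2-SVP. How far has that bond come in each member? The two members are about the same in the C8-C4 distance and the share of its change in bond order that C8-C4 has made, all at the transition state.

What about C7-O9, the bond at the other end of the diene? C7-O9 at the transition state of the chloro member, 1.92 Å, is longer than that bond at the transition state of the methoxy member, 1.86 Å. In terms of bond order, the share of its change in bond order that C7-O9 has made at the transition state of the methoxy member, 50%, is larger than that at the transition state of the chloro member, 44%. Now turn to the chloro member alone: at the transition state of the chloro member, C7-O9 and C8-C4 are about equally far along. Placing each transition state on its path, the transition state is central in both members.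

Where does the step end? For the two products, the reaction energy in electronic energy between the separate, relaxed molecules of the two sides at ωB97M-V/def2-TZVP//B3LYP-D3(BJ)/def2-SVP in the gas phase for the chloro member, -25.9 kcal/mol, is lower than that for the methoxy member, -22.8 kcal/mol.

Does the barrier go along with the C7-O9 distance at the transition state here?

In this pair the lower barrier in electronic energy above the separated molecules at ωB97M-V/def2-TZVP//B3LYP-D3(BJ)/def2-SVP in the gas phase goes with the shorter C7-O9 distance at the transition state.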